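Student: How high is the climb from left to right in `C/[CH:6]=[CH:1]\[CH3:4].C/[N:5]=[CH:7]/C>>C[NH:5][CH:7](C)[CH:6](C)[CH:1]=[CH2:4]`, and what does the transition state look like?

Tutor: Let us go through it slowly, beginning where a forecaster began who had the structures and nothing else. The first thing the forecaster thought was that neither molecule was activated. Before going on, we need names for the two. Partner A is `C/[CH:6]=[CH:1]\[CH3:4]`, which bears C1, H4, C4 and C6, and partner B is `C/[CH:7]=[N:5]/C`, which bears N5 and C7.

Now read the drawing. Partner A has a carbon-carbon double bond between C1 and C6, a methyl group on C6, and a methyl group on C1 whose carbon is C4. Partner B has a carbon-nitrogen double bond between C7 and N5, with a methyl group on each of those two atoms. Going across the arrow, H4 leaves C4 and lands on N5, and C6 joins C7. So C7-C6 forms, N5-H4 forms and C4-H4 breaks. Along the way C1-C6 drops to a single bond, C4-C1 rises to a double bond, and C7-N5 drops to a single bond. The reacting atoms C4, H4, N5, C7, C6 and C1 form a ring of six atoms at the transition state.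

Back to the forecast. With methyl groups alone on each partner, C7 should be a weak electrophile and the double bond of partner A should be a weak nucleophile. The forecaster expected partners this plain to pay for distortion in bringing H4 over to N5 during the approach of C6 to C7. From that cost the forecaster inferred a figure for the barrier above the complex of the two partners. Nitrogen should be the better hydrogen acceptor and the more basic atom, so the hydrogen transfer should be somewhat advanced over the carbon-carbon bond formation. The forecaster reasoned that C7-C6 would still be long at the saddle point, and that N5-H4 would already be short. The forecaster expected the step to be moderately exothermic. It concluded from this and from the two lengths that the transition state would be central.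

Now to the calculation, one item at a time, starting with the energies. The level is M06-2X/def2-TZVP//B3LYP-D3(BJ)/def2-SVP in the gas phase and the energies are given in electronic energy, unless something else is named; a barrier is counted from the complex of the two partners. The path runs in one stage. The calculation assigns the whole step a -8.7 kcal/mol reaction energy in electronic energy between the minima at the two ends of the path at M06-2X/def2-TZVP//B3LYP-D3(BJ)/def2-SVP in the gas phase.

Begin the climb with the distortion of each partner. Partner A carries an electronic distortion energy of partner A of 40.9 kcal/mol at B3LYP-D3(BJ)/def2-SVP in the gas phase. Partner B carries an electronic distortion energy of partner B of 7.7 kcal/mol at B3LYP-D3(BJ)/def2-SVP in the gas phase. Next comes an electronic interaction energy of -21.7 kcal/mol between the two distorted partners at the transition state at B3LYP-D3(BJ)/def2-SVP in the gas phase. Now for the barrier itself. With the saddle point and the minima on both sides kept as optimised at B3LYP-D3(BJ)/def2-SVP, the barrier in electronic energy above the complex of the two partners in the gas phase comes to 32.0 kcal/mol at B3LYP-D3(BJ)/def2-SVP, 38.6 kcal/mol at ωB97M-V/def2-TZVP and 36.5 kcal/mol at M06-2X/def2-TZVP. The blind forecast of 36.0 kcal/mol for the barrier in electronic energy above the complex of the two partners at M06-2X/def2-TZVP//B3LYP-D3(BJ)/def2-SVP in the gas phase lies 0.5 kcal/mol under the calculated value and counts as a hit.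

On to the geometry. Take the new carbon-carbon bond: the path closes with C7-C6 at 1.56 Å at the product end of the path and the saddle point has C7-C6 at 2.36 Å at the transition state. The forecast of 2.15 Å for C7-C6 is 0.21 Å shorter than the calculated value. Next is the bond from N5 to H4: the path closes with N5-H4 at 1.02 Å at the product end of the path and the saddle point has N5-H4 at 1.24 Å at the transition state. The forecast of 1.35 Å for N5-H4 is 0.11 Å longer than the calculated value. The bond that H4 leaves has its own pair of values: the path opens with C4-H4 at 1.10 Å at the reactant end of the path and the saddle point has C4-H4 at 1.48 Å at the transition state.

How far has each bond come in electronic terms? A word on terms: by bond order is meant the Wiberg bond order in the IAO basis, by charge the IAO charge, at B3LYP-D3(BJ)/def2-SVP. The three bonds that are made or broken carry a C7-C6 bond order of 0.30 at the transition state, an N5-H4 bond order of 0.52 and a C4-H4 bond order of 0.37. The three bonds that only change order carry a C1-C6 bond order of 1.52, a C4-C1 bond order of 1.35 and a C7-N5 bond order of 1.48. On the scale of progress, C7-C6 stands at 31% of its change in bond order, N5-H4 stands at 56% of its change in bond order and C4-H4 stands at 60% of its change in bond order. N5-H4 is further along than C7-C6 at the transition state, and at the transition state, C4-H4 and N5-H4 are about equally far along.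

The motion across the saddle point gives a further view: the structure has a single imaginary frequency of 1171i cm-1. In that motion, C7-C6 makes up 1% of the stretching of the three forming and breaking bonds in the imaginary mode, N5-H4 makes up 46% of the stretching of the three forming and breaking bonds in the imaginary mode and C4-H4 makes up 53% of the stretching of the three forming and breaking bonds in the imaginary mode. Put into one figure, on average the three forming and breaking bonds stand at 49% of their change in bond order at the transition state.

Now the look of the saddle point as a whole. The blind forecast that the transition state would be central holds: the saddle point is central.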